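Take nothing on trust and begin with the drawing. The step as drawn: `C(NC/[CH:2]=[CH:8]/C(=O)OC)(c1csc(n1)-c1sccc1)=O.[cH:3]1[cH:6][cH:9]o[cH:5]1>>N(C[C@H:2]1[C@H:5]2[CH:3]=[CH:6][C@@H:9]([C@@H:8]1C(OC)=O)O2)C(c1nc(-c2cccs2)sc1)=O`. In the substrate, C8 of the alkene carries the methyl ester group, while C2 carries a methylene group joined to the amide nitrogen. In the furan, C5 and C9 are the carbons bonded to the ring oxygen; C3 sits next to C5, and C6 next to C9. The bonds that have to form are C2-C5 and C8-C9, and none has to break. C8-C2 becomes a single bond, C5-C3 and C6-C9 drop to single bonds, and C3-C6 turns into a double bond. In the product, the oxygen bridges C5 and C9.

As drawn, the step is a Diels-Alder reaction. The origin of the geometries and energies is OrbMol v2, which is a neural network potential. The potential was built to copy ωB97M-V/def2-TZVPD. A small network taught on like steps at the potential's target DFT level corrected geometries and energies alike.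

The drawing cannot say everything. C8 and C2 carry different groups, and C5 and C9 are alike by symmetry in the free furan. So what must be known about the transition state? How long are C2-C5 and C8-C9 there? In the calculation, C8-C9 in the transition state, 2.24 Å, is longer than C2-C5, 2.00 Å. What do those distances look like beside the finished bonds? The optimised structures have a C2-C5 length of 1.56 Å in the path's last minimum and a C8-C9 distance of 1.55 Å at the product end of the path.

A distance says nothing direct about bonding, so the bond orders have to be asked for too. Here charges and Wiberg bond orders come from GFN2-xTB. The computed structure has C2-C5 with a bond order of 0.45 in the transition structure and C8-C9 with a bond order of 0.30. What of the bond drawn double in the substrate? It appears as C8-C2 with a bond order of 1.41. And the furan ring? There the computation returns C5-C3 with a bond order of 1.27, C3-C6 with a bond order of 1.56 and C6-C9 with a bond order of 1.33.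

Does charge pass between the two molecules, and in which direction? The furan has given up electron density at the transition state, and the substrate has taken up electron density at the transition state.

Only now comes the question of energy: how high is the transition state, and where does the step end? From here on, barriers count from the separate molecules, as gas-phase electronic energy. This step has a barrier that comes to 17.6 kcal/mol. For the two sides of the drawn equation, the calculation yields an energy of reaction of -15.2 kcal/mol between the separated, relaxed molecules of both sides. The path was followed from one initial conformer. The carbonyl group on the alkene lies away from the diene (exo), and the other approach is not told here.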